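Let us look at a fork, and you can follow it with a pencil. The starting structures are the same on both branches: `N#C[C:6]#[N+:4][O-:9]`, with a cyano group on C6 and the chain C6, N4, O9, and `C/[CH:2]=[CH:7]\Cl`, where C2 carries the methyl group and C7 carries the chlorine. What differs? Only which end of the alkene meets which end of the chain. On the chloro-bearing carbon at oxygen path, C6-C2 forms and O9-C7 forms, giving `C[C@@H:2]1[C:6](C#N)=[N:4][O:9][C@@H:7]1Cl`. On the chloro-bearing carbon at carbon path, C6-C7 forms and O9-C2 forms, giving `C[C@@H:2]1[O:9][N:4]=[C:6](C#N)[C@@H:7]1Cl`. Each product is a ring of five atoms as drawn, and in each the alkene bond between C2 and C7 drops to a single bond and the triple bond between C6 and N4 drops to a double bond.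

You now have the questions. How long are the two new bonds at each saddle point? How is the charge spread over C2 and C7 there? How high is each barrier from the common zero?

Take the chloro-bearing carbon at oxygen path to begin with. Its reacting atoms form a ring of five atoms, and the optimised structure has 2.19 Å for C6-C2 and 2.43 Å for O9-C7 at the transition state of the chloro-bearing carbon at oxygen path. Now turn to the chloro-bearing carbon at carbon path, again with a ring of five reacting atoms. Here you find 2.21 Å for C6-C7 and 2.35 Å for O9-C2 at the transition state of the chloro-bearing carbon at carbon path. Where on the way from reactants to products do these structures lie? In the calculation, the transition state is early in both paths.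

Next come the charges, and you need a definition: by bond order is meant the Wiberg bond order in the IAO basis, by charge the IAO charge, at B3LYP-D3(BJ)/def2-SVP. On the side of the chain, the two paths are about the same in the charge on C6 and the charge on O9, all at the transition state. What about the alkene carbons? The chloro-bearing carbon at oxygen path shows a charge of -0.14 e on C2 at the transition state of the chloro-bearing carbon at oxygen path and a charge of -0.13 e on C7. The chloro-bearing carbon at carbon path shows a charge of -0.17 e on C7 at the transition state of the chloro-bearing carbon at carbon path and a charge of -0.08 e on C2.

Now the energies, and a convention comes with them: the level is ωB97M-V/def2-TZVP//B3LYP-D3(BJ)/def2-SVP in the gas phase and the energies are given in electronic energy, unless something else is named; a barrier is counted from the separated molecules. How high are the two barriers? Computed from the common zero, the barrier in electronic energy above the separated molecules at ωB97M-V/def2-TZVP//B3LYP-D3(BJ)/def2-SVP in the gas phase on the chloro-bearing carbon at carbon path, 14.9 kcal/mol, and that on the chloro-bearing carbon at oxygen path, 14.8 kcal/mol, are about the same. What is the gap between them? You can read it directly: the barrier in electronic energy above the separated molecules at ωB97M-V/def2-TZVP//B3LYP-D3(BJ)/def2-SVP in the gas phase of the chloro-bearing carbon at oxygen path and that of the chloro-bearing carbon at carbon path lie 0.1 kcal/mol apart, which counts as about the same. And the verdict? As the barriers stand, the chloro-bearing carbon at oxygen path and the chloro-bearing carbon at carbon path lie too close to name a winner.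

What do the products tell you? For the two rings, the reaction energy in electronic energy between the separate, relaxed molecules of the two sides at ωB97M-V/def2-TZVP//B3LYP-D3(BJ)/def2-SVP in the gas phase on the chloro-bearing carbon at oxygen path, -52.4 kcal/mol, is lower than that on the chloro-bearing carbon at carbon path, -51.1 kcal/mol. One check remains, namely the barriers at the level of the geometries themselves. There, the barrier in electronic energy above the separated molecules at B3LYP-D3(BJ)/def2-SVP in the gas phase on the chloro-bearing carbon at carbon path, 11.4 kcal/mol, and that on the chloro-bearing carbon at oxygen path, 11.1 kcal/mol, are about the same.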